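Here is today's case, and I want you to keep your eyes on the drawing: `Fc1ccc([C:3]#[N+:4][CH2-:6])cc1.C[C:9]#[C:7]c1ccco1>>C[C:9]1=[C:7](c2ccco2)[C:3](c2ccc(F)cc2)=[N:4][CH2:6]1`. Start with the groups at the atoms that react. What sits on C3? A phenyl ring, with a fluorine at the ring position opposite the point of attachment. C3 is joined to N4 by a triple bond, and N4 carries a formal positive charge. What lies at the other end? C6, a methylene end with a formal negative charge, bonded to N4 and bearing two hydrogens. Now look at the right-hand molecule. C7 bears a furan ring, attached through the ring carbon next to the oxygen, and C9 bears a methyl group. Each end of that triple bond therefore carries a different group.

As drawn, from left to right, this step is a 1,3-dipolar cycloaddition of a nitrile ylide to an alkyne.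

Which bonds change? Two bonds form, C3-C7 and C6-C9, and the drawing shows none that breaks. Which end meets which? You can read that off the labels: the carbon with the fluorinated phenyl ring is joined to the carbon with the furan ring, and the methylene carbon is joined to the carbon with the methyl group. Now walk round the new connections: from C3 to C7, on to C9, on to C6, on to N4 and back to C3. The product holds a five-membered ring with one nitrogen in it. What has become of the multiple bonds? C7-C9, triple as drawn in the alkyne, is a double bond in the product. The carbon-nitrogen bond of the ylide, also triple as drawn, is a double bond in the product as well. And the charges? The product as drawn carries no formal charge at any atom. The groups all stay where they were: the phenyl ring on C3, the furan ring on C7, the methyl group on C9. C6 keeps its two hydrogens and is now bonded to N4 and C9, while C3 and C7 stand side by side in the ring, each bearing its own ring substituent.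

Counted from the complex of the two partners, the energies are electronic, at B3LYP-D3(BJ)/def2-SVP in the gas phase; how far a bond has come is measured by the share made of its change in Wiberg bond order from end to end of the path. 13.1 kcal/mol up to the saddle point, -82.2 kcal/mol from end to end of the path. At the saddle point C3-C7 measures 2.49 Å (bond order 0.18) and C6-C9 measures 2.44 Å (bond order 0.22). At the saddle point the two forming bonds have come 19% of their way on the mean; its class, 207 steps computed alike, has a median of 19%, with eight of ten from 16% to 20%: this step lies at that median. Halved at the median of their reaction energies, -86.8 kcal/mol, these steps show a median of 18% at the saddle points of the more downhill half and of 19% in the other half: within a point of each other: in this class the two halves do not part; this step is of the less downhill half. Taken class by class, 167 classes computed alike: the classes' saddle points lie at a median of 26% in the third with the most downhill median reaction energies (-107.9 kcal/mol to -35.0 kcal/mol), 39% in the middle third, 51% in the third at the uphill end (-7.8 kcal/mol to +38.4 kcal/mol); this step's class, at -86.8 kcal/mol, belongs to the first third; for related steps textbooks know this direction, the more downhill the earlier the saddle point, as the Hammond postulate. Eight of ten or more of the steps of this step's class keep within 3 points of its median; allow for as much on a next step of the class.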